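Reading `CC(=O)[N:8]=[S@@:1](C1CCC1)[CH2:4][C:5](C)=[CH2:7]>>CC(=O)[N:8]([CH2:7][C:5](C)=[CH2:4])[S:1]C1CCC1` from the left, S1 carries a cyclobutyl group, the methylene carbon C4 and a double bond to N8, and N8 carries an acetyl group. C4 is bonded to C5, and C5 bears a methyl group and a double bond to the terminal methylene carbon C7. The step drawn here, read from left to right, is a [2,3] rearrangement of an allyl sulfilimine to an N-allyl sulfenamide. The left-hand molecule is the sulfilimine, drawn with a defined configuration at S1. The right-hand molecule is the sulfenamide, an isomer of it, and its sulfur has no configuration drawn. In that molecule N8 has three single bonds, to the acetyl carbon, to S1 and to C7, and S1 is a sulfur with two single bonds, one of them to N8. The changes as drawn all lie along one chain of atoms: N8, S1, C4, C5, C7. C7-N8 forms, a new bond from the alkene's terminal carbon to the nitrogen. C4-S1 breaks, and the allyl unit is no longer attached at sulfur. C7-C5 drops to a single bond. C5-C4 rises to a double bond. C4 is the terminal methylene carbon of the alkene on the right, and C7 is the methylene carbon attached to nitrogen. The sulfur-nitrogen bond, double on the left, is single on the right. Everything here is at B3LYP-D3(BJ)/def2-SVP in the gas phase, the geometries and harmonic frequencies too; each reaction energy is the difference between the reactant and the product, each at its lowest located minimum: what the product side has, less what the reactant side has; the class is one in which one molecule becomes another. The correction of this step is +1.1 kcal/mol: its reaction energy is -27.9 kcal/mol in electronic energy and -26.8 kcal/mol with zero-point energy. Zero-point energy is what vibrations hold even at absolute zero, and the correction is its change from the reactant side to the product side; the number of molecules stays the same, so no free motion is traded for vibration: the correction comes from vibrations that have grown stiffer or softer. Over 17,607 computed steps of every class in which one molecule becomes another (up to 26 non-hydrogen atoms), 0.0 kcal/mol is the median correction, and from -0.9 kcal/mol to +1.9 kcal/mol lie four in five; for any such step of a class not counted here the rule by the count of molecules lets the electronic reaction energy stand as the estimate; margin 1.9 kcal/mol. The 70 steps counted for this class have their median correction at +1.1 kcal/mol, and four in five of the corrections lie between +0.6 kcal/mol and +1.3 kcal/mol; this step's own correction lies inside that range. Knowing the class sharpens the estimate: add 1.1 kcal/mol to the electronic reaction energy of a further step to reach the one with zero-point energy, margin 0.5 kcal/mol (how far that range reaches from its median: at least four in five of the counted steps stay within that margin); such a margin covers the correction alone and says nothing of how accurate either reaction energy is. Worked on this step, the rule by the count of molecules keeps -27.9 kcal/mol; the calculation has -26.8 kcal/mol; the two lie 1.1 kcal/mol apart, inside the count's margin of 1.9 kcal/mol. With the class's median, -27.9 kcal/mol plus 1.1 kcal/mol, the estimate for this step, -26.8 kcal/mol, meets the computed value to the tenth; the nearer estimate is the class's. The def2-SVP basis is too small for the bonds of oxidised sulfur. On the same geometries the more reliable ωB97M-V/def2-TZVP gives this step an electronic reaction energy of -21.2 kcal/mol.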